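The groups on the reacting atoms can be read straight off the drawing: `CC[N+:8](=[CH2:2])[O-:1].N#CC[N:6]=[CH2:3]>>CC[N:8]1[CH2:2][N:6](CC#N)[CH2:3][O:1]1`. As drawn, from left to right, this step is a 1,3-dipolar cycloaddition of a nitrone to an imine.

The nitrone carries an ethyl group on N8, the nitrogen with the formal positive charge. That nitrogen has two further neighbours: O1, with the formal negative charge, and C2, a bare methylene end joined to N8 by a double bond. The ethyl group is the one substituent on this stretch of three atoms. The imine brings two reacting atoms, N6 and C3, joined by a double bond. C3 is a bare methylene end as well, with two hydrogens and no other group. N6 carries a cyanomethyl arm: one methylene carbon, then the cyano group, one atom away from N6. The cyano group stays as drawn on both sides of the arrow.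

Two bonds form. C2-N6 forms between the methylene end of the nitrone and the imine nitrogen. O1-C3 forms between the nitrone oxygen and the methylene end of the imine. C2-N8 drops to a single bond, and N6-C3 drops to a single bond. The drawn product has a new ring of five atoms, O1, N8, C2, N6 and C3, and it carries no formal charges. N8 bears the ethyl group and N6 the cyanomethyl arm, while C2 and C3 are methylene carbons, each now bound to two ring heteroatoms.

The geometries come from B3LYP-D3(BJ)/def2-SVP; the barriers, electronic energies in the gas phase, count from the separated molecules. 2.3 kcal/mol at B3LYP-D3(BJ)/def2-SVP, 5.9 kcal/mol at ωB97M-V/def2-TZVP: this step's barrier moves by +3.6 kcal/mol between the two. For that change the class's median is +3.3 kcal/mol over 56 steps computed alike; eight of ten lie between +2.1 kcal/mol and +4.5 kcal/mol; this step lies inside that span. A next step of this class computed alike: its barrier at B3LYP-D3(BJ)/def2-SVP plus the class's median, give or take 1.2 kcal/mol, is what to expect at ωB97M-V/def2-TZVP: it held in eight of ten or more of these steps. For this step the sum is 5.6 kcal/mol and the barrier at ωB97M-V/def2-TZVP 5.9 kcal/mol: 0.3 kcal/mol apart, within the allowance; without the median added the miss is 3.6 kcal/mol; this step is itself among the 56 steps counted.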